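`CC[C:3](C)=[C:8]=O.CC[C:7](C)=[C:1]=O`

Notes to self. Both reactants are the same ketene, with a methyl and an ethyl group on its substituted carbon, labelled C3 in one molecule and C7 in the other: `CC[C:3](C)=[C:8]=O.CC[C:7](C)=[C:1]=O>>CC[C@@:3]1(C)[C:8](=O)[C@:7](C)(CC)[C:1]1=O`.

The step drawn here, read from left to right, is a [2+2] cycloaddition of two ketenes to a cyclobutane-1,3-dione.

Keep the two copies apart by their labels: `CC[C:3](C)=[C:8]=O` supplies C3 and C8, and `CC[C:7](C)=[C:1]=O` supplies C7 and C1. C8 and C1 are the central ketene carbons, each bearing the oxygen and each drawn with two double bonds. The right side is a single molecule, `CC[C@@:3]1(C)[C:8](=O)[C@:7](C)(CC)[C:1]1=O`. Its skeleton is a four-membered ring of carbon atoms. C3-C1 is a new bond, joining the substituted carbon of one ketene to the central carbon of the other. C8-C7 is the other new bond, and it makes the same crossed connection in the opposite direction. C3-C8 drops to a single bond, and C7-C1 drops to a single bond; the carbon-carbon double bonds of both ketenes are gone. C8 and C1 end as ketone carbons, lying across the ring from each other. C3 and C7 end as quaternary ring carbons, and the product's structure specifies a configuration at each of them, whereas the reactants carry no stereo marks.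

Geometries, harmonic frequencies and energies are all computed at B3LYP-D3(BJ)/def2-SVP in the gas phase; both reaction energies are taken between the separate, relaxed molecules of the two sides, the reactant side's energy being taken off the product side's; in this class two molecules become one; 298.15 K, every species an ideal gas at 1 atm.

This step's reaction energy is -33.7 kcal/mol in electronic energy and -16.0 kcal/mol in free energy: a correction of +17.7 kcal/mol.

Two molecules end as one, so free motion has turned into vibration: the entropy term alone comes to +15.3 kcal/mol; zero-point energy and thermal enthalpy make up the other +2.4 kcal/mol of the correction.

Whatever the class, over 22,021 computed steps in which two molecules become one, the largest with 28 non-hydrogen atoms, the corrections have their median at +18.1 kcal/mol; +16.1 kcal/mol to +19.7 kcal/mol holds four in five; so a step of no known class is estimated by its electronic reaction energy plus 18.1 kcal/mol, with 2.0 kcal/mol as the margin. That count is mostly of cycloadditions, though, and a whole class of any kind can lie outside its margin, often at about 15 kcal/mol.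

Counting this class alone, 52 steps give a median correction of +16.6 kcal/mol, four in five between +15.8 kcal/mol and +17.3 kcal/mol; this step lies over that range.

The class's rule gives a further step's reaction energy in free energy as its electronic reaction energy plus 16.6 kcal/mol, give or take 0.8 kcal/mol, that range's farthest reach from its median; the margins told here describe the correction's spread, not the reaction energy's accuracy.

On this step the coarser rule gives -15.6 kcal/mol against -16.0 kcal/mol computed: 0.4 kcal/mol apart, inside the coarser rule's margin of 2.0 kcal/mol.

The class's rule, worked likewise: -33.7 kcal/mol plus 16.6 kcal/mol gives -17.1 kcal/mol, 1.1 kcal/mol from the computed -16.0 kcal/mol, outside the class's margin of 0.8 kcal/mol; on this step the rule by the count of molecules is the closer of the two.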